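`OC1(O)N=[C:8]1[NH2:5].O=[C:9]=[NH:4]`

Let us draw the ring in which the bonds change: at the saddle point the reacting atoms C8, N5, C9 and N4 close a ring of four atoms. One partner is `OC1(O)N=[C:8]1[NH2:5]`, a three-membered ring in which C8 is doubly bonded to the ring nitrogen and carries the amino group N5, while the neighbouring ring carbon bears two hydroxyl groups. The other partner is `O=[C:9]=[NH:4]`, where C9 stands between N4 and oxygen.

Now we read off what must happen to reach `O=[C:9]([NH:4][C:8]1=NC1(O)O)[NH2:5]`. C9-N5 forms, N4-C8 forms, and C8-N5 breaks. The amino group leaves C8 and ends on C9, and N4 takes its place on C8, so the second molecule is inserted between C8 and N5. In the drawing N4-C9 drops to a single bond. The small ring with its two hydroxyl groups goes through unchanged as drawn.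

The geometries we work with were all optimised at B3LYP-D3(BJ)/def2-SVP, and every other level is a single point on them. How high is this pass, and how much does the number move when we change the level?

Before any number goes on the board, our convention: what follows is electronic energy at B3LYP-D3(BJ)/def2-SVP in the gas phase wherever nothing else is named, with each barrier counted from the separated molecules. At the geometry's own level the calculation finds a barrier of 33.9 kcal/mol in electronic energy above the separated molecules at B3LYP-D3(BJ)/def2-SVP in the gas phase.

Now we go down the board one single point at a time. We get a barrier of 38.1 kcal/mol in electronic energy above the separated molecules at B3LYP/def2-SVP//B3LYP-D3(BJ)/def2-SVP in the gas phase. As for the shift, set against B3LYP-D3(BJ)/def2-SVP, B3LYP/def2-SVP//B3LYP-D3(BJ)/def2-SVP raises the barrier, counted from the separated molecules, by 4.1 kcal/mol, both in electronic energy in the gas phase.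

Next on the board comes a barrier of 38.3 kcal/mol in electronic energy above the separated molecules at M06-2X/def2-TZVP//B3LYP-D3(BJ)/def2-SVP in the gas phase. Set against B3LYP-D3(BJ)/def2-SVP, M06-2X/def2-TZVP//B3LYP-D3(BJ)/def2-SVP raises the barrier, counted from the separated molecules, by 4.4 kcal/mol, both in electronic energy in the gas phase.

The remaining single point yields a barrier of 37.2 kcal/mol in electronic energy above the separated molecules at ωB97M-V/def2-TZVP//B3LYP-D3(BJ)/def2-SVP in the gas phase. Set against B3LYP-D3(BJ)/def2-SVP, ωB97M-V/def2-TZVP//B3LYP-D3(BJ)/def2-SVP raises the barrier, counted from the separated molecules, by 3.3 kcal/mol, both in electronic energy in the gas phase.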